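Let us start with two drawings on the board, `C[C-:7]=[N+:2]=[CH:4][N:5](O)[CH3:13]>>C[C:7](=[N:2]/[CH:4]=[N:5]/O)[CH3:13]` and `O=CNC[CH:6]([OH:15])[CH:1]=[O:12]>>O=CNC[C:6](=[O:15])[CH2:1][OH:12]`, and call them the first reaction and the second reaction, in that order. Between the methyl group that walks along a charged carbon-nitrogen chain and the pair of hydrogens that turns a hydroxy aldehyde into a hydroxy ketone, which has the higher barrier, and by how much does the gap between the two change on the way from electronic energy to free energy?

We take the first reaction slowly. Its reactant is a short open chain. A methyl group sits on C7, and C7 carries a formal minus charge. From C7 a double bond runs to N2, which carries a formal plus charge. A second double bond runs from N2 to C4, a carbon with one hydrogen. C4 is singly bound to N5, and N5 bears a hydroxy group and the methyl group C13. The molecule is neutral overall, with its plus and its minus on neighbouring atoms. C13 is the atom to watch.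

On the right of the arrow C13 stands on C7. C13-N5 breaks and C13-C7 forms, and these are the two bonds in the drawing that appear or vanish outright. The double bonds along the chain move too: C4-N2 drops to a single bond and C4-N5 rises to a double bond. The other double bond stays where it is drawn, and C7 now holds two methyl groups. Both formal charges are gone, N5 keeps its hydroxy group, and the hydrogen on C4 stays on C4. What is new at the end is a neutral chain with two carbon-nitrogen double bonds. The atoms on both sides of the arrow are the same in number, and the product is an isomer of the reactant. Counting the bonds to hydrogen off the drawing, we get three in each methyl group, one at C4 and one on the oxygen, eight in all. All eight stand unchanged in the product.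

Now the second reaction. Its reactant is also an open chain, this one with three oxygen atoms. At one end stands a formamide group, and its nitrogen holds a methylene group. The methylene group is joined to C6, which bears H6 and a hydroxy group, with O15 as the oxygen and H15 as its hydrogen. C6 is joined in turn to C1, the carbon of an aldehyde group whose oxygen is O12. Two hydrogens travel here. H6 goes from C6 to C1: C6-H6 breaks and C1-H6 forms. H15 goes from O15 to O12: O15-H15 breaks and O12-H15 forms. The double bond to oxygen changes carbon: C6-O15 rises to a double bond and C1-O12 drops to a single bond. In the calculation the reacting atoms form a ring of six atoms at the saddle point: C1, H6, C6, O15, H15 and O12. What is there at the end that was not there at the start is a ketone at C6 and an alcohol at C1, and the aldehyde group is gone. The formamide group and its methylene group stand untouched, and the product is again an isomer of the reactant. Counted off the drawing, the reactant has seven bonds to hydrogen: one on the formyl carbon, one on the formamide nitrogen, two on the methylene group, one at C1, and those to H6 and H15. The product has seven as well, with the former H6 now on C1 and the former H15 now on O12.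

Next we lay the two drawings beside each other. Each starts as an open chain and ends as an open chain of the same atoms. Each has two double bonds in the drawing at both ends of the arrow, and each ends with a hydroxy group. In each, one double bond changes place. Formal charges stand in the reactant of the first reaction alone. One bond forms and one breaks in the first reaction, two form and two break in the second. What travels is one methyl group in the first drawing and two hydrogens in the second. Setting the two tallies of changing bonds next to each other, we find that in the second reaction a hydrogen is among the atoms whose bonds form or break, in the first reaction none is; both start from one molecule and end as one; the two are paired because their electronic barriers lie within 5.0 kcal/mol, their heavy atoms within three, they share no molecule and are not of one class.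

All barriers here stand at ωB97M-V/def2-TZVP on geometries from B3LYP-D3(BJ)/def2-SVP in the gas phase; each barrier is counted from the minimum at the reactant end of the path. A frequency calculation at B3LYP-D3(BJ)/def2-SVP gives the zero-point and thermal terms; the temperature is 298.15 K. For the first reaction, in kcal/mol: 47.7 in electronic energy, 45.9 with zero-point energy, 45.6 as an enthalpy, 46.7 as a free energy (harmonic, 1 atm), 46.4 as a free energy (low modes after Grimme, 1 M). For the second reaction, in kcal/mol: 43.0 in electronic energy, 39.5 with zero-point energy, 39.1 as an enthalpy, 39.9 as a free energy (harmonic, 1 atm), 39.9 as a free energy (low modes after Grimme, 1 M).

Both left-hand sides on the board hold one molecule, and both arrows end at one molecule. From 1 atm to 1 M neither free-energy barrier moves: in each reaction one species becomes one saddle point. What is left of the last step once the standard state is set aside, -0.3 in the first reaction and 0.0 kcal/mol in the second, is the low modes' treatment after Grimme.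

In electronic energy the first reaction's barrier is the higher by 4.7 kcal/mol, in free energy (low modes after Grimme, 1 M) by 6.5 kcal/mol: the gap has grown by 1.8 kcal/mol. Zero-point energy gives +1.7, the step to enthalpy +0.1, the step to free energy +0.3 and the last step -0.3 kcal/mol to the first reaction's barrier less the second's: in sum +1.8 kcal/mol, from +4.7 kcal/mol in electronic energy to +6.5 kcal/mol in free energy (low modes after Grimme, 1 M); a plus raises the first reaction's barrier against the second's. No other step moves the gap as far as zero-point energy does; among pairs of this kind (a hydrogen at the changing bonds in one reaction alone; both from one molecule to one) drawn as this one is, computed alike, in which one step leads at all, it is that step in 74 of every 100. Zero-point energy shifts the second reaction's barrier by -3.5 and the first reaction's by -1.8 kcal/mol; 1.7 kcal/mol lies between the two steps, and the lower one is the second reaction's.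

C6-H6 sits in the second reaction as drawn on the carbon that carries the hydroxy group, between the aldehyde carbon C1 and the methylene group on the formamide nitrogen. Above 2,500 cm-1 the first reaction has eight modes in the reactant and eight at the saddle point, the second seven and five; in both the first count equals the number of bonds to hydrogen atoms; the second reaction has two such modes fewer at its saddle point and two bonds to hydrogen that break, C6-H6 and O15-H15; the first reaction has none fewer and none that breaks. With the methyl shift and the two hydrogen moves each sorted into stretches of bonds to hydrogen and everything else, the first reaction's zero-point step has +0.4 from the modes above 2,500 cm-1 and -2.2 kcal/mol from all other modes together, the second's -9.2 and +5.7 kcal/mol: the part of the modes above 2,500 cm-1 is the lower in the second reaction, by 9.6 kcal/mol. For our own pair, a methyl group on the move in one drawing and two hydrogens on the move in the other, the zero-point step is the lower where a hydrogen is among the atoms whose bonds form or break, as in 79 of 100 pairs of this kind; here every pair of the kind is counted, whichever step leads, and only the two zero-point steps are compared. The modes above 2,500 cm-1 are the stretches of the bonds to hydrogen; in the second reaction the two bonds to hydrogen that break have no such stretch at the saddle point, and these stretches' zero-point energy comes off the barrier; of the 9.6 kcal/mol that the modes above 2,500 cm-1 put between the two zero-point steps, all other modes together take back 7.9 kcal/mol.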